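A: Look at what sits around the reacting atoms. In `C[C:2](=[O:8])[N:9](C)[CH:3](C)O` the carbon C3 is bonded to the amide nitrogen N9 and carries a hydrogen, a methyl group and a hydroxy group. In `C[C:2](=[O:8])[N:9](C)[CH:3](C)C` a second methyl group stands where the hydroxy group was. Nothing else differs.

B: The varied group sits on C3 itself, an atom that gives up one bond and takes on another?

A: Yes. C3-N9 breaks and C3-O8 forms, and the product is `C/[N:9]=[C:2](\C)[O:8][CH:3](C)O` or `C/[N:9]=[C:2](\C)[O:8][CH:3](C)C`. The reacting atoms C2, O8, C3 and N9 make a ring of four at the saddle point.

B: What would one expect from the structures alone?

A: The forecaster reasoned that C3 should carry positive character between its two partial bonds. It thought that a lone pair of the hydroxy oxygen could feed into C3, and that two methyl groups would give weaker help. The forecaster judged that this help should count for more at the transition state than in the reactant. It therefore expected the hydroxy member to have the lower barrier, by a clear gap.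

B: Before any energy, what is the convention?

A: It is this: unless something else is named, an energy here is an electronic energy at B3LYP-D3/TZVP in the gas phase, and a barrier is counted from the reactant as the data set optimised it on its own. The energies are the RGD1 data set's own, at B3LYP-D3/TZVP; the set assigned each saddle point to its reaction with a trained classifier and reports no path followed from any of them at a DFT level; bond orders and charges are ours, at B3LYP-D3(BJ)/def2-SVP on the data set's geometries.

B: And the two barriers?

A: The calculation gives this result: the barrier in electronic energy at B3LYP-D3/TZVP in the gas phase (above the reactant as the data set optimised it on its own) of the hydroxy member lies 3.2 kcal/mol below that of the methyl member. On which member comes below: the blind forecast that the hydroxy member would have the lower barrier holds: the barrier in electronic energy at B3LYP-D3/TZVP in the gas phase (above the reactant as the data set optimised it on its own) for the methyl member, 62.6 kcal/mol, is higher than that for the hydroxy member, 59.4 kcal/mol. On the size of the gap: the blind forecast of 6.0 kcal/mol for the gap by which the hydroxy member would lie below the other, both barriers taken in electronic energy at B3LYP-D3/TZVP in the gas phase (above the reactant as the data set optimised it on its own), came out 2.8 kcal/mol too large.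

B: Now the transition states. The group is on C3. I would ask about the breaking bond C3-N9.

A: A word on the measure: the bond orders are of Wiberg's kind, in the IAO basis, at B3LYP-D3(BJ)/def2-SVP on the data set's geometries. For the breaking bond the calculation finds that the two members are about the same in the C3-N9 distance and the share of its change in bond order that C3-N9 has made, all at the transition state.

B: Then the forming bond C3-O8. How far has it come?

A: By the computed bond orders, the share of its change in bond order that C3-O8 has made at the transition state of the methyl member, 34%, is larger than that at the transition state of the hydroxy member, 16%. Within each member the two bonds can be set side by side: at the transition state of the hydroxy member, C3-O8 is less advanced than C3-N9, and at the transition state of the methyl member, C3-N9 is further along than C3-O8.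

B: Where does the saddle point stand between the two sides?

A: By the calculation, the transition state is central in both members.

B: And the energy of the product side?

A: The calculation finds that the reaction energy in electronic energy at B3LYP-D3/TZVP in the gas phase (between the molecules of the two sides, each as the data set optimised it on its own) for the methyl member, 14.7 kcal/mol, is higher than that for the hydroxy member, 11.5 kcal/mol.

B: Give me the lengths in the four-membered ring.

A: The calculation places C3-O8 at 2.50 Å and C3-N9 at 2.34 Å at the transition state of the hydroxy member. For the other member it places C3-O8 at 2.20 Å and C3-N9 at 2.31 Å at the transition state of the methyl member.

B: Does the C3-O8 distance at the transition state go along with the barrier here?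

A: In this pair the lower barrier in electronic energy at B3LYP-D3/TZVP in the gas phase goes with the longer C3-O8 distance at the transition state.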